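`COC(=O)[C:2]1=[C:6](c2cccc(Cl)c2)[C@H:1]2O[C@@H:7]1[CH:9]=[CH:8]2`

Let us begin with what sits where on the board. In the reactant the ester group stands on C2 and the chlorophenyl group on C6, and these two carbons share a double bond. Next to them are the two bridgehead carbons: C1 is joined to C6, C7 is joined to C2, and each carries one hydrogen. An oxygen links C1 and C7, and so closes a five-membered ring. The other bridge is the double bond between C8 and C9, and those two carbons carry nothing but hydrogen.

We write the step out in full: `COC(=O)[C:2]1=[C:6](c2cccc(Cl)c2)[C@H:1]2O[C@@H:7]1[CH:9]=[CH:8]2>>COC(=O)[c:2]1[c:6](-c2cccc(Cl)c2)[cH:1]o[cH:7]1.[CH:8]#[CH:9]`.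

As drawn, from left to right, this step is a retro-Diels-Alder loss of an alkyne from a 7-oxanorbornadiene to a furan.

Let us go through the bonds one at a time. C1-C8 breaks and C7-C9 breaks. C1-C6 rises to a double bond, and so does C2-C7. C6-C2 drops to a single bond, and C9-C8 rises to the triple bond of acetylene.

What should this cost us? The forecaster reasoned that the furan taking shape should drive the step. It expected the ester and the chlorophenyl group to help through conjugation with that ring. The forecaster thought that the doubly bridged skeleton would ease the climb. The forecaster argued that losing bare acetylene would keep the step uphill. One would expect a moderated climb and an end point still above the start.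

Before any figure goes on the board, we fix our terms. Unless something else is named, an energy here is an electronic energy at ωB97M-V/def2-TZVP on geometries from B3LYP-D3(BJ)/def2-SVP in the gas phase, and a barrier is counted from the reactant at its lowest located minimum. The calculation finds a barrier of 42.3 kcal/mol in electronic energy above the reactant at its lowest located minimum at ωB97M-V/def2-TZVP//B3LYP-D3(BJ)/def2-SVP in the gas phase. The blind forecast of 36.0 kcal/mol for the barrier in electronic energy above the reactant at its lowest located minimum at ωB97M-V/def2-TZVP//B3LYP-D3(BJ)/def2-SVP in the gas phase came out 6.3 kcal/mol too low.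

Now we walk through the kinds of energy for this same saddle point. Zero-point energy is the energy that the vibrations of a molecule keep even in their lowest state. With that term included, we arrive at a barrier of 38.7 kcal/mol in electronic energy with zero-point energy above the reactant at its lowest located minimum at ωB97M-V/def2-TZVP//B3LYP-D3(BJ)/def2-SVP in the gas phase. Enthalpy is our next stop, with a barrier of 39.4 kcal/mol in enthalpy above the reactant at its lowest located minimum at ωB97M-V/def2-TZVP//B3LYP-D3(BJ)/def2-SVP in the gas phase. Free energy in its plainest treatment brings a barrier of 37.5 kcal/mol in free energy (harmonic, 1 atm) above the reactant at its lowest located minimum at ωB97M-V/def2-TZVP//B3LYP-D3(BJ)/def2-SVP in the gas phase. Giving the low modes their own treatment, we have a barrier of 38.0 kcal/mol in free energy (low modes after Grimme, 1 atm) above the reactant at its lowest located minimum at ωB97M-V/def2-TZVP//B3LYP-D3(BJ)/def2-SVP in the gas phase. The standard state is the remaining choice, and the harmonic route reaches a barrier of 37.5 kcal/mol in free energy (harmonic, 1 M) above the reactant at its lowest located minimum at ωB97M-V/def2-TZVP//B3LYP-D3(BJ)/def2-SVP in the gas phase. The route with treated low modes reaches a barrier of 38.0 kcal/mol in free energy (low modes after Grimme, 1 M) above the reactant at its lowest located minimum at ωB97M-V/def2-TZVP//B3LYP-D3(BJ)/def2-SVP in the gas phase.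

That leaves the question of where the step leads. We note a reaction energy in electronic energy between the minima at the two ends of the path at B3LYP-D3(BJ)/def2-SVP in the gas phase that comes to 10.2 kcal/mol. We also find a reaction energy in electronic energy between the minima at the two ends of the path at ωB97M-V/def2-TZVP//B3LYP-D3(BJ)/def2-SVP in the gas phase that comes to 12.7 kcal/mol. The calculation adds a reaction energy in electronic energy between the separate, relaxed molecules of the two sides at ωB97M-V/def2-TZVP//B3LYP-D3(BJ)/def2-SVP in the gas phase that comes to 18.5 kcal/mol. The blind forecast of 18.0 kcal/mol for the reaction energy in electronic energy between the separate, relaxed molecules of the two sides at ωB97M-V/def2-TZVP//B3LYP-D3(BJ)/def2-SVP in the gas phase came out 0.5 kcal/mol too low, which counts as a hit.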